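How far along its path does the saddle point of this step lie, and where does that place the step among the others of its class?

At the reactant end of the path, before any bond has started to change, the molecule is the lactone `CC[C@@:1]1(C2CCCC2)[CH2:6][C:7](=O)[O:4]1`. It holds a ring of four atoms. The ring runs from C1 to C6, from C6 to C7, from C7 to O4 and from O4 back to C1. C1 carries no hydrogen: beside its two ring bonds it bears an ethyl group and a cyclopentyl group, and these four different neighbours make it a stereocentre. C6 is a methylene carbon with two hydrogens and no other substituent. C7 is the carbonyl carbon of the ester group, with a double bond to an oxygen outside the ring and single bonds to O4 and C6. O4 is the ring oxygen, joined to C1 and C7.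

The step as drawn is `CC[C@@:1]1(C2CCCC2)[CH2:6][C:7](=O)[O:4]1>>CC[C:1](C1CCCC1)=[CH2:6].O=[C:7]=[O:4]`. The step drawn here, read from left to right, is a loss of carbon dioxide from a beta-lactone ([2+2] cycloreversion to an alkene).

The two products are the hydrocarbon `[CH2:6]=[C:1](CC)C1CCCC1` and carbon dioxide, `O=[C:7]=[O:4]`. Read from the structures, the ring comes apart at two opposite bonds, which share no atom. C6-C7 breaks, and C1-O4 breaks. The two remaining ring bonds are the ones that change order: C6-C1 rises to a double bond, and O4-C7 rises to a double bond. No bond forms between atoms that were apart in the reactant. C1 and C6 end up as the alkene. C1 keeps its ethyl and cyclopentyl groups, and C6 keeps its two hydrogens, so the double bond has a methylene end. In this product C1 has three neighbours and is no stereocentre. C7 leaves with O4 and the carbonyl oxygen, doubly bonded to each of them. The ethyl and cyclopentyl groups stand on C1, and C1 is the one reacting atom that bears carbon groups outside the ring.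

Energies are electronic, at B3LYP-D3(BJ)/def2-SVP in the gas phase, counted from the minimum at the reactant end of the path; how far a bond has come means the share made of its change in Wiberg bond order between the path's two ends. 31.9 kcal/mol is the barrier, -9.3 kcal/mol the reaction energy. At the saddle point C6-C7 measures 1.75 Å (bond order 0.61) and C1-O4 measures 2.23 Å (bond order 0.15). The 142 steps of its class, computed alike, have a median of 59% for how far the two breaking bonds have come at the saddle point, and eight of ten lie between 57% and 60%; here it is 60% on the mean: this step lies at the upper edge of that span. These steps split at their median reaction energy, -14.7 kcal/mol: the more downhill half has its saddle points at a median of 59%, the other half at 59%: in this class the two halves do not part clearly; this step is of the less downhill half. The 87 classes computed alike, cut in three by their median reaction energies: in the most downhill third (-107.9 kcal/mol to -31.5 kcal/mol) the classes' saddle points lie at a median of 27%, in the middle third at 39%, in the third at the uphill end (-9.5 kcal/mol to +39.7 kcal/mol) at 51%; this step's class, at -14.7 kcal/mol, is of the middle third; for related steps textbooks know this direction, the more downhill the earlier the saddle point, as the Hammond postulate. In 0 of every 100 steps of this step's class the bond that stands in C6-C7's place is further along at the saddle point than the one in C1-O4's, in 98 the other way round; in 2 the two are level or no call can be made; in this step C1-O4 is the further along.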